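`CC[C:6]#[N+:4][CH2-:5].COC[C:3]#[C:7]C>>CC[C:6]1=[N:4][CH2:5][C:3](COC)=[C:7]1C`

`CC[C:6]#[N+:4][CH2-:5].CC[C:3]#[C:7]C>>CC[C:6]1=[N:4][CH2:5][C:3](CC)=[C:7]1C`

The pair shown is made of two reactions of a single class: each time, from left to right as drawn, a 1,3-dipolar cycloaddition of a nitrile ylide to an alkyne.

The single change between the two structures is the group on C3: the methoxymethyl member carries a methoxymethyl group there, the ethyl member an ethyl group. On the left-hand side of each reaction stand two separate molecules. One is the same nitrile ylide in both members, with the positive formal charge on N4, the negative formal charge on C5 and an ethyl group on C6. The other is the alkyne, with C3 and C7 as its triply bonded carbons and a methyl group on C7. On the right-hand side stands one molecule, a neutral five-membered ring of C6, N4, C5, C3 and C7. It has two bonds that the left-hand side lacks: C6-C7 and C5-C3. No link between two atoms is gone; the carbon-nitrogen triple bond of the ylide is drawn double, between C6 and N4, and C7-C3 is drawn double in place of triple. The changed group sits directly on an atom whose bonds change, on each side: on an alkyne carbon at the left, on a ring carbon bonded to C5 at the right. The oxygen of the methoxymethyl group stands beyond the methylene carbon bonded to C3; in the ethyl group a methyl carbon stands in that place.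

Either member's reaction energy is a difference between the separate, relaxed molecules of the two sides: right-hand side less left-hand side; only the medium changes; the reaction energies stay electronic and at B3LYP-D3(BJ)/def2-SVP; lower means more negative or less positive, and a lower member is named only where the two differ by more than 1.0 kcal/mol; the four numbers rest on the structures optimised in the gas phase.

In the gas phase the reaction energy of the methoxymethyl member is -92.7 kcal/mol and that of the ethyl member -89.9 kcal/mol, so that the methoxymethyl member lies 2.8 kcal/mol lower.

The methoxymethyl member's reaction energy in a conductor-like polarizable continuum model of toluene amounts to -92.0 kcal/mol, the ethyl member's to -89.6 kcal/mol; the two differ by 2.4 kcal/mol, with the methoxymethyl member the lower.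

The difference, the ethyl member's reaction energy less the methoxymethyl member's, is itself a reaction energy: that of a formal exchange, the ethyl member's reaction run forwards and the methoxymethyl member's run backwards.

The step from the gas phase to the conductor-like model of toluene changes the reaction energy of the methoxymethyl member by +0.7 kcal/mol and that of the ethyl member by +0.3 kcal/mol; the difference was +2.8 kcal/mol and becomes +2.4 kcal/mol: a change of 0.4 kcal/mol.

The count for this class covers 330 pairs built from 305 reactions: a reaction energy shifts by 0.6 kcal/mol in the median, a difference by 0.2 kcal/mol (sizes only); eight in ten differences change by 0.3 kcal/mol at most; of 193 pairs with a lower member in the gas phase, that member is still the lower in the conductor-like model of toluene in 183, the other one in none, and the call is too close in 10; this pair was itself counted for the class.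

On a further pair from this class, take the difference as it stands in the gas phase and use that value in the conductor-like model of toluene: eight pairs out of ten stay within 0.3 kcal/mol; the lower member stays the lower in 183 of 193 pairs that can be ranked; a difference changes by 0.2 kcal/mol in the median, a reaction energy on its own shifts by 0.6 kcal/mol: at least twice as much; the 0.3 kcal/mol reflects how the differences scatter, not how accurate the continuum model is.

Carried over unchanged, this pair's difference would be off by 0.4 kcal/mol, outside the 0.3 kcal/mol allowed; and the methoxymethyl member keeps the lower reaction energy from the gas phase to the conductor-like model of toluene.

How often such an estimate holds was counted on some computed cases of the class; for further cases it may hold less often.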